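`Fc1cc(F)cc([C:8](=[O:5])[CH2:4][SiH3:3])c1`

The carbonyl carbon C8 carries O5, an aryl ring with two fluorine atoms, and the methylene carbon C4. The silyl group, with Si3 at its centre, sits on C4, so silicon stands two bonds from C8 and three bonds from O5 in the structure as drawn. The step is written `Fc1cc(F)cc([C:8](=[O:5])[CH2:4][SiH3:3])c1>>Fc1cc(F)cc([C:8]([O:5][SiH3:3])=[CH2:4])c1`. The step drawn here, read from left to right, is a 1,3-shift of a silyl group from carbon to oxygen. As drawn, Si3-O5 forms and Si3-C4 breaks, while C4-C8 rises to a double bond and C8-O5 drops to a single bond.

From these structures alone, a forecaster formed a view of the course of the step. The forecaster pictured one transition state with silicon bonded at once to C4 and O5, and it expected no intermediate on the way. The forecaster reasoned that silicon would expand its coordination and bond to O5 before Si3-C4 had appreciably stretched. The forecaster argued that the strength of the carbon-silicon bond would push the barrier up, while the gain from the new silicon-oxygen bond would hold it down. The forecaster expected a transition state roughly midway along the path because bond formation and cleavage should be comparable in extent at the saddle.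

For the energies along the path, unless something else is named, barriers are counted from the minimum at the reactant end of the path and given in electronic energy, in the gas phase, at B3LYP-D3(BJ)/def2-SVP. The charges are IAO charges and the bond orders are of Wiberg's kind, in the IAO basis. The blind forecast that the path would run in one stage holds: the path runs in one stage.

The atom to watch is Si3, placed between C4 and O5. 26% of the way along the stretch of the path in which the bonds change, the electronic energy at B3LYP-D3(BJ)/def2-SVP in the gas phase lies 15.3 kcal/mol above the minimum at the reactant end of the path; Si3-O5 measures 2.26 Å (bond order 0.14), Si3-C4 measures 1.97 Å (0.82).

Where does the transition state lie? The transition state comes at 62% of the stretch of the path in which the bonds change. The blind forecast that the transition state would be central holds: early or late is judged here by the bond orders: on average the two forming and breaking bonds have come 55% of their way at the transition state (early under 40%, late over 60%), which makes it central; the place on the way, in per cent of the stretch, is a second measure.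

Do Si3-O5 and Si3-C4 change together or one after the other? Si3-O5 is half changed at 58% of the stretch of the path in which the bonds change, and Si3-C4 is half changed at 60% of that stretch. The blind forecast that Si3-O5 would change before Si3-C4 along the path stays open: the calculation does not settle it.

How high is the saddle point? With the larger basis on the same geometry, the calculation gives a 27.1 kcal/mol barrier at ωB97M-V/def2-TZVP//B3LYP-D3(BJ)/def2-SVP in the gas phase, in electronic energy, above the minimum at the reactant end of the path. Beside it stands a 31.0 kcal/mol barrier at B3LYP-D3(BJ)/def2-SVP in the gas phase, in electronic energy, above the minimum at the reactant end of the path. The blind forecast of 29.0 kcal/mol for the barrier in electronic energy above the minimum at the reactant end of the path at B3LYP-D3(BJ)/def2-SVP in the gas phase lies 2.0 kcal/mol under the calculated value and counts as a hit.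

Beyond the transition state, the bonds to read are again Si3-O5 and Si3-C4. 76% of the way along the stretch of the path in which the bonds change, the electronic energy at B3LYP-D3(BJ)/def2-SVP in the gas phase lies 26.2 kcal/mol above the minimum at the reactant end of the path; Si3-O5 measures 1.84 Å (bond order 0.60), Si3-C4 measures 2.40 Å (0.19). At 76% of that stretch the path is not yet at its end: the energy there lies 31.5 kcal/mol above the minimum at the product end of the path. The step as a whole carries a reaction energy of -5.3 kcal/mol at B3LYP-D3(BJ)/def2-SVP in the gas phase, in electronic energy, between the minima at the two ends of the path.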